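The question: following the step `c1ccc([C:6]#[N+:3][S-:2])cc1.C[Se][CH:7]=[CH2:9]>>C[Se][C@H:7]1[S:2][N:3]=[C:6](c2ccccc2)[CH2:9]1` from its reactant end to its product end, where does the transition state lie, and how high is the barrier?

Two bonds have to be made: C6-C9 and S2-C7. Each joins an end of one molecule to an end of the other. Nothing has to break outright in the drawing, but C6-N3 is drawn triple on the left and double on the right, and C9-C7 drops to a single bond.

The structures show what meets what. In `[S-:2][N+:3]#[C:6]c1ccccc1`, the atoms C6, N3 and S2 form a chain, with a phenyl ring on C6, a formal positive charge on N3 and a formal negative charge on S2. In `[CH2:9]=[CH:7][Se]C`, C7 carries a selenium atom that bears a methyl group, and C9 is the methylene end. The drawing pairs the ends this way: C6 goes to C9, the methylene carbon, and S2 goes to C7, the carbon that bears selenium. N3 stays bonded to both C6 and S2, and the phenyl ring stays on C6.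

The product `C[Se][C@@H]1CC(c2ccccc2)=NS1` has no formal charges as drawn and holds a new ring of five atoms: one sulfur, one nitrogen and three carbons.

The step drawn here, read from left to right, is a 1,3-dipolar cycloaddition of a nitrile sulfide to an alkene.

The answer needs energies and bond orders, and both have a stated basis. What follows is electronic energy at B3LYP-D3(BJ)/def2-SVP in the gas phase, with each barrier counted from the complex of the two partners, wherever nothing else is named. Bond orders are Wiberg bond orders in the IAO basis and charges are IAO charges.

Where does the transition state lie? The transition state comes at 30% of the stretch of the path in which the bonds change.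

Which lengths and bond orders do C6-C9 and S2-C7 have there? At 30% of the stretch of the path in which the bonds change, the electronic energy at B3LYP-D3(BJ)/def2-SVP in the gas phase is 12.0 kcal/mol above the complex of the two partners, with C6-C9 at 2.20 Å (bond order 0.31), S2-C7 at 2.94 Å (0.20).

How far have the bond changes come at the transition state? Judged by how far the bond changes have come at the transition state, 26% on average (under 40% early, over 60% late), the transition state is early; the per cent of the stretch says where it lies on the way, which is another measure.

How high is the barrier? The calculation gives a 12.0 kcal/mol barrier at B3LYP-D3(BJ)/def2-SVP in the gas phase, in electronic energy, above the complex of the two partners, with a 15.7 kcal/mol barrier at ωB97M-V/def2-TZVP//B3LYP-D3(BJ)/def2-SVP in the gas phase, in electronic energy, above the complex of the two partners beside it.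

The path runs in one stage.

Past the transition state, the atoms to look at are again C6, C9, S2 and C7. At 97% of the stretch of the path in which the bonds change, the electronic energy at B3LYP-D3(BJ)/def2-SVP in the gas phase is 27.0 kcal/mol below the complex of the two partners, with C6-C9 at 1.53 Å (bond order 0.97), S2-C7 at 2.09 Å (0.86). From the point at 97% of that stretch the energy has 8.5 kcal/mol yet to fall to the minimum at the product end of the path. The step has a -35.5 kcal/mol reaction energy at B3LYP-D3(BJ)/def2-SVP in the gas phase, in electronic energy, between the minima at the two ends of the path. This step's reaction energy is better taken from ωB97M-V/def2-TZVP, which on the same geometries gives -45.1 kcal/mol.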